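Bonds to make and break, read straight off `COC(=O)[CH:1]=[C:3](C)C.C[C:10](=[O:6])[O:7][OH:5]>>COC(=O)[C@@H:1]1[C:3](C)(C)[O:5]1.C[C:10]([OH:6])=[O:7]`: C1-O5, C3-O5 and H5-O6 form, O5-H5 and O5-O7 break. The step drawn here, read from left to right, is an epoxidation of an alkene by a peracid (the Prilezhaev reaction).

Now what each molecule is. The alkene is `COC(=O)[CH:1]=[C:3](C)C`, a methyl ester whose carbon-carbon double bond runs between C1 and C3. The oxidant is the peracid `C[C:10](=[O:6])[O:7][OH:5]`. In it C10 carries a methyl group, the doubly bonded O6, and O7; O7 is joined to O5, and O5 carries H5.

What sits at the reacting atoms: C1 carries one hydrogen and the ester group, with the carbonyl carbon of the ester bonded straight to C1. C3 carries two methyl groups and no hydrogen. So the two alkene carbons are unlike: one end has the ester group, the other end has two methyl groups.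

O5 is the atom that moves across. It parts from O7 and from H5, and ends up bonded to both C1 and C3. Of the five bonds that form or break, four involve O5, and H5-O6 is the one that does not.

The product `COC(=O)[C@@H:1]1[C:3](C)(C)[O:5]1` is an epoxide, a three-membered ring of two carbons and one oxygen. In that product O5 bridges C1 and C3, C1 keeps its hydrogen and the ester group, and C3 keeps its two methyl groups. C1 is drawn with a defined configuration. C1-C3 drops to a single bond.

H5 goes to O6, and the peracid becomes acetic acid, `C[C:10]([OH:6])=[O:7]`. Inside that fragment C10-O6 drops to a single bond and O7-C10 rises to a double bond. So the carbonyl oxygen of the peracid, O6, ends as the hydroxyl oxygen of the acid, and O7, once joined to O5, ends as its carbonyl oxygen. Nothing changes in the ester group or in any of the methyl groups.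

Bookkeeping for my later self: eight bonds change in one drawn step. Three form, two break, two go down in order, one goes up.

Energies are electronic, at B3LYP-D3(BJ)/def2-SVP in the gas phase, counted from the complex of the two partners; how far a bond has come means the share made of its change in Wiberg bond order between the path's two ends. 19.2 kcal/mol is the barrier, -52.4 kcal/mol the reaction energy. The saddle point in numbers: C1-O5 2.09 Å (bond order 0.31), C3-O5 2.00 Å (bond order 0.31), H5-O6 1.58 Å (bond order 0.17), O5-H5 1.02 Å (bond order 0.69) and O5-O7 1.85 Å (bond order 0.50). There the several forming and breaking bonds have come 29% of their way on the mean; in its class, 120 steps computed alike, the median is 28% and eight of ten lie between 23% and 32%: this step lies inside that span. Of these steps the half with a reaction energy of -52.6 kcal/mol or under has its saddle points at a median of 27%, the other half at 29%: in this class the bonds have come less far at the saddle points of the more downhill steps; this step is of the less downhill half. From class to class: of the 87 classes computed alike, the third whose median reaction energies are the most downhill (-107.9 kcal/mol to -31.5 kcal/mol) has its classes' saddle points at a median of 27%, the middle third 39%, the third at the uphill end (-9.5 kcal/mol to +39.7 kcal/mol) 51%; this step's class, at -52.6 kcal/mol, is of the first third; for related steps textbooks know this direction, the more downhill the earlier the saddle point, as the Hammond postulate. A next step of this step's class has 5 points to allow for around the class's median: eight of ten or more of its steps keep within that; less far the more downhill that next step is.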